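Two bonds have to be broken in `N#Cc1cccc([C:5]2=[CH:7][CH2:2][C:3](=O)[O:8][CH2:6]2)c1>>N#Cc1cccc([C:5]([CH:7]=[CH2:2])=[CH2:6])c1.O=[C:3]=[O:8]`, C2-C3 and C6-O8, and the remaining changes are changes of bond order between atoms that are already joined. The step drawn here, read from left to right, is a retro-hetero-Diels-Alder loss of carbon dioxide from a 3,6-dihydro-2-pyranone to a diene.

The reactant `N#Cc1cccc([C:5]2=[CH:7][CH2:2][C:3](=O)[O:8][CH2:6]2)c1` is a six-membered cyclic ester with one ring oxygen and one ring double bond. Going round the ring from the carbon that bears the aryl group, the atoms run C5, C7, C2, C3, O8, C6 and back to C5. C5 and C7 share the ring double bond, and C7 carries one hydrogen. C2 is a methylene group between C7 and the carbonyl carbon C3. C3 bears the exocyclic carbonyl oxygen and is bonded to the ring oxygen O8. O8 is joined to C6, another methylene group, which is attached to C5. The substituent on C5 is a phenyl ring with a cyano group meta to the point of attachment. C2 and C6 carry only hydrogens beyond their ring bonds.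

Breaking C2-C3 separates a methylene carbon from the carbonyl carbon, and breaking C6-O8 separates the other methylene carbon from the ring oxygen. C3, O8 and the carbonyl oxygen leave as a unit, the carbon dioxide `O=[C:3]=[O:8]`, and in this fragment O8-C3 rises to a double bond. C6, C5, C7 and C2 stay connected as a chain of four carbons. C2-C7 rises to a double bond, C5-C6 rises to a double bond, and C7-C5 drops to a single bond, so the double bond of the ring gives way to two double bonds at the ends of the chain. The product `[CH2:2]=[CH:7][C:5](=[CH2:6])c1cccc(C#N)c1` is the diene with C6 and C2 as its terminal methylene carbons, C7 as a carbon with one hydrogen, and C5 as the inner carbon that keeps the aryl group. No hydrogen moves between atoms, and none of the six changing bonds touches the aryl group or its cyano group.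

How far a bond has come means the share that it has made of its change in Wiberg bond order between the path's two ends; energies are electronic, at B3LYP-D3(BJ)/def2-SVP, in the gas phase, counted from the minimum at the reactant end of the path. The step has a barrier of 41.2 kcal/mol and a reaction energy of -0.2 kcal/mol. The saddle point has C2-C3 at 1.82 Å (bond order 0.57) and C6-O8 at 2.13 Å (bond order 0.31). 54%: so far, on the mean, the two breaking bonds have come at the saddle point; over 409 steps of the class, computed alike, the median is 53%, and the middle eight tenths run from 50% to 56%: this step lies inside that span. Cut in two at their median reaction energy, -0.4 kcal/mol, these steps stand so: the half with the lower reaction energies has its saddle points at a median of 53%, the other half at 54%: within a point of each other: in this class the two halves do not part; this step is of the half with the higher reaction energies. Three classes, computed alike and ordered by their median reaction energies, each with that median and, behind it, the median of how far the bonds have come at its saddle points: 120 steps of the kind a 1,3-dipolar cycloaddition of an azomethine imine to an alkene: -37.5 kcal/mol, 31%; 54 steps of the kind a ring closure of an alpha-diazoimine to a 1,2,3-triazole: -22.4 kcal/mol, 20%; this step's own class, 409 steps: -0.4 kcal/mol, 53%. Over the steps of this step's class the bond in C2-C3's place is the further along at the saddle point in 0 of every 100, the one in C6-O8's place in 100; in 0 the two are level or no call can be made; in this step C6-O8 is the further along. A next step of this step's class has 3 points to allow for around the class's median: eight of ten or more of its steps keep within that.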